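The question is which bonds change in the step `C[C:8](C)(/[CH:7]=[CH:3]/CC#N)[S:2][C:9]#[N:1]>>C[C:8](C)=[CH:7][C@H:3](CC#N)[N:1]=[C:9]=[S:2]`, in what sequence, and how high its barrier comes. C8 carries two methyl groups and the sulfur S2 of the thiocyanate group, in which S2 is joined to C9 and C9 is joined to N1 by a triple bond. C7 stands next to C8, and C7 is joined by a double bond to C3. C3 bears a cyanomethyl group. On the right-hand side N1 stands on C3, C9 sits between N1 and S2 in the isothiocyanate group, and C8 with its two methyl groups is joined to C7 by a double bond. Reading the two sides against each other, N1-C3 forms and S2-C8 breaks. C7-C3 drops to a single bond and C9-N1 drops from a triple to a double bond, while C8-C7 and C9-S2 each rise to a double bond. The reacting atoms S2, C9, N1, C3, C7 and C8 form a ring of six atoms at the transition state.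

The step drawn here, read from left to right, is a [3,3]-sigmatropic rearrangement of an allylic cyanate or thiocyanate to an isocyanate or isothiocyanate.

From these structures the forecaster reasoned that S2-C8, a bond at a tertiary carbon, would be long and weak. Its cleavage should leave a partly cationic tertiary allylic centre at C8, so S2-C8 would be expected to change before N1-C3. The forecaster concluded that an exothermic step with an easily broken tertiary bond would come to its transition state early. The tertiary centre and the gain in alkene substitution should bring the barrier below that of a simple primary allylic thiocyanate. The forecaster judged that there would be no intermediate and one continuous stage.

Now to the calculation. What follows is electronic energy at B3LYP-D3(BJ)/def2-SVP in the gas phase, with each barrier counted from the minimum at the reactant end of the path, wherever nothing else is named. By bond order is meant the Wiberg bond order in the IAO basis.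

The two bonds to look at along the path are N1-C3 and S2-C8. 49% into the stretch of the path in which the bonds change, the electronic energy at B3LYP-D3(BJ)/def2-SVP in the gas phase stands at 13.6 kcal/mol above the minimum at the reactant end of the path; N1-C3 is 2.32 Å long (bond order 0.18), S2-C8 is 2.67 Å long (0.30).

Where does the transition state lie? The transition state is reached at 57% of the stretch of the path in which the bonds change. The blind forecast that the transition state would be early does not hold: early or late is judged here by the bond orders: on average the two forming and breaking bonds have come 50% of their way at the transition state (early under 40%, late over 60%), which makes it central; the place on the way, in per cent of the stretch, is a second measure.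

Do S2-C8 and N1-C3 change together or one after the other? The blind forecast that S2-C8 would change before N1-C3 along the path holds: along the path N1-C3 lags behind S2-C8. S2-C8 reaches half of its change at 36% of the stretch of the path in which the bonds change, and N1-C3 reaches half of its change at 72% of that stretch. At the transition state, S2-C8 is further along than N1-C3.

How high is the barrier? The calculation gives a barrier that comes to 23.5 kcal/mol above the minimum at the reactant end of the path, in electronic energy at ωB97M-V/def2-TZVP//B3LYP-D3(BJ)/def2-SVP in the gas phase. Beside it stands a barrier that comes to 13.9 kcal/mol above the minimum at the reactant end of the path, in electronic energy at B3LYP-D3(BJ)/def2-SVP in the gas phase. The blind forecast of 23.0 kcal/mol for the barrier in electronic energy above the minimum at the reactant end of the path at B3LYP-D3(BJ)/def2-SVP in the gas phase turned out 9.1 kcal/mol too high.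

As for the form of the path, the blind forecast that the path would run in one stage holds: the path has a single stage.

Then the bonds to look at are again N1-C3 and S2-C8. 97% into the stretch of the path in which the bonds change, the electronic energy at B3LYP-D3(BJ)/def2-SVP in the gas phase stands at 0.6 kcal/mol below the minimum at the reactant end of the path; N1-C3 is 1.53 Å long (bond order 0.87), S2-C8 is 3.07 Å long (0.02). From the point at 97% of that stretch the energy has 11.5 kcal/mol yet to fall to the minimum at the product end of the path. The step comes out with a reaction energy of -12.1 kcal/mol between the minima at the two ends of the path, in electronic energy at B3LYP-D3(BJ)/def2-SVP in the gas phase. With the geometries unchanged, a better level, ωB97M-V/def2-TZVP, gives this step a reaction energy of -4.2 kcal/mol.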